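Notes to self on this fragmentation. Start from `CC[CH:6]([NH2:3])[NH:2][CH:7](C)[CH3:4]`. C6 carries an ethyl group and two nitrogens: N3 as an amino group and N2 as a secondary amine. N2 links over to C7, and C7 carries two methyl groups, one of which is C4. H3 sits on N3. The step as drawn is `CC[CH:6]([NH2:3])[NH:2][CH:7](C)[CH3:4]>>[H]/[N:3]=[CH:6]\CC.[H]/[N:2]=[CH:7]\C.[CH4:4]`.

Reading across the arrow, C4-H3 forms, while N3-H3, C6-N2 and C7-C4 all break. C6-N3 rises to a double bond, and so does C7-N2. Three fragments come out: an imine with the ethyl group on C6, an imine with a methyl group on C7, and methane made of C4 and H3. The reacting atoms H3, N3, C6, N2, C7 and C4 form a ring of six atoms at the transition state.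

The forecaster reasoned that breaking a single bond to a methyl group would get no help from an emerging pi bond in the leaving piece. It reasoned that the hydrogen would land on a saturated carbon with no empty orbital waiting for it. It thought a hydrogen transfer of that kind would be costly. It argued that imine formation at C6 and C7 would repay only part of that cost.

The forecaster judged C6-N2 the weakest link, with the lone pair on N3 pushing in. That bond should lengthen first and lead the motion, with N3-H3 stretching only as C4 began to accept the hydrogen. The forecaster reasoned that the C7-C4 cleavage and the hydrogen delivery would both have to be well along before the top of the path could be passed. It expected a transition state midway between the two ends. It expected a single continuous stage over one saddle.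

Conventions first. Barriers are counted from the minimum at the reactant end of the path; unless something else is named they are given in electronic energy, in the gas phase, at B3LYP-D3(BJ)/def2-SVP. Also, by bond order is meant the Wiberg bond order in the IAO basis.

Keep an eye on C7-C4 and C4-H3. At 1% of the stretch of the path in which the bonds change the electronic energy at B3LYP-D3(BJ)/def2-SVP in the gas phase is 27.0 kcal/mol above the minimum at the reactant end of the path, with C4-H3 at 2.09 Å (bond order 0.02), N3-H3 at 1.01 Å (0.89), C6-N2 at 1.50 Å (0.94), C7-C4 at 1.83 Å (0.90).

How high is the top of the path? Getting over it costs a 77.5 kcal/mol barrier in electronic energy above the minimum at the reactant end of the path at B3LYP-D3(BJ)/def2-SVP in the gas phase. Beside it stands an 83.8 kcal/mol barrier in electronic energy above the minimum at the reactant end of the path at ωB97M-V/def2-TZVP//B3LYP-D3(BJ)/def2-SVP in the gas phase. On the height, the blind forecast of 72.0 kcal/mol for the barrier in electronic energy above the minimum at the reactant end of the path at B3LYP-D3(BJ)/def2-SVP in the gas phase lies 5.5 kcal/mol under the calculated value.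

Where does the transition state lie? The transition state lies at 49% of the stretch of the path in which the bonds change. The blind forecast that the transition state would be central holds: judged by how far the bond changes have come, the transition state is central.

Do the bonds change together or one after the other? Along the path N3-H3 and C4-H3 change together. Now the sequence around C6-N2. The blind forecast that C6-N2 would change before N3-H3 along the path is one that the numbers lean against: they put N3-H3 ahead, though not by enough on every measure for a firm call. On the number of stages, the forecast that the path would run in one stage holds: the path has a single stage.

Next stop, N3-H3 and C4-H3. At 50% of the stretch of the path in which the bonds change the electronic energy at B3LYP-D3(BJ)/def2-SVP in the gas phase is 77.2 kcal/mol above the minimum at the reactant end of the path, with C4-H3 at 1.34 Å (bond order 0.54), N3-H3 at 1.38 Å (0.39), C6-N2 at 1.68 Å (0.66), C7-C4 at 2.50 Å (0.19). The forecast that C6-N2 would lengthen first and lead the motion does not hold: C7-C4 is well ahead of it. At 50% of that stretch the path is not yet at its end: the energy there lies 51.9 kcal/mol above the minimum at the product end of the path. The calculation gives a 25.3 kcal/mol reaction energy in electronic energy between the minima at the two ends of the path at B3LYP-D3(BJ)/def2-SVP in the gas phase.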